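The bonds to be made in `COC(=O)[c:2]1c(=O)o[cH:3][cH:8][cH:1]1.c1csc([CH:7]=[CH2:6])n1>>COC(=O)[C@:2]12C(=O)O[C@H:3]([CH:8]=[CH:1]1)[C@@H:7](c1nccs1)[CH2:6]2` are C2-C6 and C3-C7. As drawn, from left to right, this step is a Diels-Alder reaction of a 2-pyrone with an alkene. The pyrone is a six-membered ring that holds a ring oxygen and a lactone carbonyl group and bears a methyl ester as its substituent. The alkene is a vinyl group on a thiazole ring, attached at the ring carbon that lies between sulfur and nitrogen. The product is a single bridged bicyclic lactone that contains every atom of both reactants, with three two-atom bridges linking its two bridgehead carbons. In the pyrone, C2 carries the methyl ester and is bonded to the lactone carbonyl carbon, while C3 carries one hydrogen and is bonded to the ring oxygen. C1 and C8 each carry one hydrogen and link C2 to C3 as the inner atoms of the diene. In the alkene, C6 is the methylene end, and C7 carries one hydrogen and the thiazole ring. In the product, C2 and C3 are the bridgeheads, and C1 with C8, C6 with C7, and the lactone carbonyl carbon with the ring oxygen make up the bridges. No pair of atoms loses its bond altogether. Written with alternating bonds, the pyrone has double bonds at C2-C1 and C8-C3. C2-C1 drops to a single bond, and C8-C3 drops to a single bond. C1-C8 rises to a double bond. C6-C7 drops to a single bond. The geometries come from B3LYP-D3(BJ)/def2-SVP and stay the same at both levels; electronic energies in the gas phase are used throughout; each reaction energy is taken between the separate, relaxed molecules of the two sides. This step's reaction energy reads -12.5 kcal/mol at B3LYP/def2-SVP and -23.5 kcal/mol at B3LYP-D3(BJ)/def2-SVP; that is a shift of -11.0 kcal/mol. Over 317 counted steps of this class, the same change of level shifts the reaction energy by -10.4 kcal/mol in the median, by -12.2 kcal/mol to -8.8 kcal/mol in eight of ten; among those counted, this step lies inside that span. As to a further step of the class, the reaction energy at B3LYP-D3(BJ)/def2-SVP is estimated as the one at B3LYP/def2-SVP less 10.4 kcal/mol, give or take 1.8 kcal/mol, that span's farthest reach from its median; what the margin covers is the shift's spread among the counted steps, not the error of either level. Applied to this step, the rule turns -12.5 kcal/mol into -22.9 kcal/mol (less 10.4 kcal/mol); the value computed at B3LYP-D3(BJ)/def2-SVP is -23.5 kcal/mol; the difference, 0.6 kcal/mol, is inside the margin.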